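Bonds to make and break in `N#[C:5][CH2:4]/[C:3](N)=[N:8]/N>>N#[C:5][N:8](N)[C:3](N)=[CH2:4]`: N8-C5 has to form and C4-C5 has to break. The steps of its class are taken from two public data sets and computed anew: those in which the same pattern of bonds between the same elements forms, breaks and changes in order.

Reactant, as drawn: an open chain with no ring and no formal charge on any atom. C3 is the junction. It bears an amino group, a single bond to C4 and a double bond to N8. Besides C3, N8 bears a second amino group, which gives a nitrogen-nitrogen single bond at that end of the molecule. C4 is a methylene carbon with two hydrogens, sitting between C3 and C5. C5 is the carbon of the cyano group, and the triple bond to its nitrogen is drawn on both sides of the arrow.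

What the drawing asks for: the cyano group changes its point of attachment, from C4 to N8, so it ends up on the other atom bonded to C3. Its carbon, C5, is the atom that swaps partners. At the saddle point the reacting atoms C3, C4, C5 and N8 form a ring of four atoms. No hydrogen changes its atom, and both amino groups stay where they are.

The product is new in three places. C4-C3 rises to a double bond, and C4 becomes a terminal methylene end. C3-N8 drops to a single bond, and C3 bears the methylene end, its amino group and N8. The new N8-C5 bond gives N8 three single bonds: to C3, to its amino group and to the cyano carbon.

The geometries come from B3LYP-D3(BJ)/def2-SVP; the barriers, electronic energies in the gas phase, count from the minimum at the reactant end of the path. At B3LYP/def2-SVP this step's barrier is 56.1 kcal/mol, at B3LYP-D3(BJ)/def2-SVP 55.9 kcal/mol: a move by -0.2 kcal/mol. The class's own record, 282 steps computed alike: a median move of -0.1 kcal/mol, eight of ten from -0.8 kcal/mol to +0.5 kcal/mol: this step lies inside that span. A small median move, -0.1 kcal/mol: what counts on a next step of this class computed alike is the allowance, 0.7 kcal/mol around the barrier at B3LYP/def2-SVP with the median added: it held in eight of ten or more of these steps. On this step itself 56.1 kcal/mol with the median added gives 56.0 kcal/mol, 0.1 kcal/mol from the 55.9 kcal/mol at B3LYP-D3(BJ)/def2-SVP: within that allowance; taken as it is, the barrier at B3LYP/def2-SVP misses that at B3LYP-D3(BJ)/def2-SVP by 0.2 kcal/mol; this step is one of the 282 steps counted.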